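Look at the bonds that change in `COc1ccc([C:4]2=[CH:2][CH2:7][S:3][CH:6]=[CH:8]2)cc1>>COc1ccc(/[C:4]([CH:2]=[CH2:7])=[CH:8]/[CH:6]=[S:3])cc1`. S3-C7 breaks, and that is the one bond that goes; no new bond forms between atoms that were apart. The rest is a shift of double bonds along the atoms of the ring. S3-C6 rises to a double bond, C7-C2 rises to a double bond, and C4-C8 rises to a double bond. C2-C4 drops to a single bond, and C8-C6 drops to a single bond. The para-methoxyphenyl group stands on C4 in both structures. Count the ring of the reactant: six atoms, five of them carbon and one sulfur.

As drawn, from left to right, this step is a six-electron ring opening of a 2H-thiopyran, in which the bond from sulfur to the saturated ring carbon breaks, to an open-chain thiocarbonyl compound with a cis middle double bond.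

So what do you want to know? How high is the saddle point between these two structures? And when somebody says "the barrier", which number do they mean? Keep one thing in view as we go: there is one saddle point and one reactant, and only the kind of energy changes from number to number.

What follows is electronic energy at ωB97M-V/def2-TZVP on geometries from B3LYP-D3(BJ)/def2-SVP in the gas phase wherever nothing else is named, with each barrier counted from the reactant at its lowest located minimum. Start there: the ring opening has a barrier of 30.1 kcal/mol above the reactant at its lowest located minimum, in electronic energy at ωB97M-V/def2-TZVP//B3LYP-D3(BJ)/def2-SVP in the gas phase.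

What happens when you leave the bare electronic energy? Bring in the zero-point energy, and the step has a barrier of 28.9 kcal/mol above the reactant at its lowest located minimum, in electronic energy with zero-point energy at ωB97M-V/def2-TZVP//B3LYP-D3(BJ)/def2-SVP in the gas phase. Seen as a shift, going from electronic energy to electronic energy with zero-point energy at B3LYP-D3(BJ)/def2-SVP in the gas phase lowers the barrier, counted from the reactant at its lowest located minimum, by 1.2 kcal/mol.

Next comes the enthalpy. The enthalpy of activation is the heat content of the saddle point minus that of the reactant, with the thermal energy of both at the chosen temperature and the pressure-volume term included. For this ring opening you read a barrier of 28.9 kcal/mol above the reactant at its lowest located minimum, in enthalpy at ωB97M-V/def2-TZVP//B3LYP-D3(BJ)/def2-SVP in the gas phase.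

And the free energy? Treat every mode as harmonic, and the step has a barrier of 28.9 kcal/mol above the reactant at its lowest located minimum, in free energy (harmonic, 1 atm) at ωB97M-V/def2-TZVP//B3LYP-D3(BJ)/def2-SVP in the gas phase. What does the standard state do? Change it, and you have a barrier of 28.9 kcal/mol above the reactant at its lowest located minimum, in free energy (harmonic, 1 M) at ωB97M-V/def2-TZVP//B3LYP-D3(BJ)/def2-SVP in the gas phase.

Now the low modes. Treat them after Grimme, and the ring opening has a barrier of 28.8 kcal/mol above the reactant at its lowest located minimum, in free energy (low modes after Grimme, 1 atm) at ωB97M-V/def2-TZVP//B3LYP-D3(BJ)/def2-SVP in the gas phase. Change the standard state once more, and you arrive at a barrier of 28.8 kcal/mol above the reactant at its lowest located minimum, in free energy (low modes after Grimme, 1 M) at ωB97M-V/def2-TZVP//B3LYP-D3(BJ)/def2-SVP in the gas phase. Seen as a shift again, going from electronic energy to free energy (low modes after Grimme, 1 M) at B3LYP-D3(BJ)/def2-SVP in the gas phase lowers the barrier, counted from the reactant at its lowest located minimum, by 1.3 kcal/mol.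

Where does the step lead?

The step has a reaction energy of 26.0 kcal/mol between the minima at the two ends of the path, in electronic energy at ωB97M-V/def2-TZVP//B3LYP-D3(BJ)/def2-SVP in the gas phase.

The path has a reaction energy of 20.0 kcal/mol between the minima at the two ends of the path, in electronic energy at B3LYP-D3(BJ)/def2-SVP in the gas phase.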